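`COC(=O)[C:1]1=[C:3](c2cccc(Cl)c2)[CH2:7][N:9]=[N:6][CH2:8]1`

Look at the ring as drawn. It has six members, and C1 carries the ester group while its neighbour C3 carries the chloroaryl group. C7 stands next to C3 and C8 stands next to C1, and both are methylene carbons. Each of them is bonded to a nitrogen, C7 to N9 and C8 to N6, and those two nitrogens share a double bond.

Here is the step as drawn: `COC(=O)[C:1]1=[C:3](c2cccc(Cl)c2)[CH2:7][N:9]=[N:6][CH2:8]1>>COC(=O)[C:1]([C:3](c1cccc(Cl)c1)=[CH2:7])=[CH2:8].[N:9]#[N:6]`. The step drawn here, read from left to right, is a retro-Diels-Alder loss of dinitrogen from a 3,6-dihydropyridazine to a diene.

What do you have to change to get from left to right? Two bonds break, C7-N9 and C8-N6. C7-C3 and C1-C8 each rise to a double bond, C3-C1 drops to a single bond, and N6-N9 rises to a triple bond. On the right you find methylene ends at C7 and C8, and the two nitrogens leave as dinitrogen.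

What would you expect from the structures alone? The forecaster reasoned that both breaking bonds would be well aligned with the central double bond. It expected a single cleavage through one transition state with no intermediate. The forecaster reasoned that the aryl group on C3 should stabilise the fragment growing at C7, while the ester on C1 should do less for C8. It concluded that C7-N9 should change ahead of C8-N6 within that same stage. The forecaster argued that a strongly exothermic step should have an early transition state. It guessed a figure for the barrier as well, since the diene would form directly.

Now walk the path with me. For everything that comes next, energies are given in electronic energy at B3LYP-D3(BJ)/def2-SVP in the gas phase, unless something else is named, and a barrier is counted from the minimum at the reactant end of the path. Bond orders are Wiberg bond orders in the IAO basis and charges are IAO charges.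

Look at C7-N9 and C8-N6: at 2% of the stretch of the path in which the bonds change the electronic energy at B3LYP-D3(BJ)/def2-SVP in the gas phase is 2.7 kcal/mol above the minimum at the reactant end of the path, with C7-N9 at 1.60 Å (bond order 0.87), C8-N6 at 1.53 Å (0.92).

Where does the transition state lie? The transition state lies at 30% of the stretch of the path in which the bonds change. As for its place, the blind forecast that the transition state would be early holds: judged by how far the bond changes have come, the transition state is early.

How high is it? The climb comes out as a barrier of 10.0 kcal/mol in electronic energy above the minimum at the reactant end of the path at B3LYP-D3(BJ)/def2-SVP in the gas phase. Beside it stands a barrier of 12.7 kcal/mol in electronic energy above the minimum at the reactant end of the path at ωB97M-V/def2-TZVP//B3LYP-D3(BJ)/def2-SVP in the gas phase. The blind forecast of 26.0 kcal/mol for the barrier in electronic energy above the minimum at the reactant end of the path at B3LYP-D3(BJ)/def2-SVP in the gas phase came out 16.0 kcal/mol too high.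

The shape of the path: the blind forecast that the path would run in one stage holds: the path runs in one stage.

Where along the stretch does each of the two breaking bonds reach its midpoint? C7-N9 is half changed at 32% of the stretch of the path in which the bonds change, and C8-N6 is half changed at 41% of that stretch. On their sequence, the blind forecast that C7-N9 would change before C8-N6 along the path has the numbers leaning in its favour: they put C7-N9 ahead, though not by enough on every measure for a firm call.

Turn once more to C7-N9 and C8-N6: at 96% of the stretch of the path in which the bonds change the electronic energy at B3LYP-D3(BJ)/def2-SVP in the gas phase is 17.6 kcal/mol below the minimum at the reactant end of the path, with C7-N9 at 2.54 Å (bond order 0.05), C8-N6 at 2.46 Å (0.06).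

Note that the point at 96% of that stretch is not the path's end: its energy stands 14.4 kcal/mol above the minimum at the product end of the path. The calculation gives a -32.0 kcal/mol reaction energy in electronic energy between the minima at the two ends of the path at B3LYP-D3(BJ)/def2-SVP in the gas phase. With the geometries unchanged, a better level, ωB97M-V/def2-TZVP, gives this step a reaction energy of -37.6 kcal/mol.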